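On seeing `[cH:8]1[cH:1][n:9][n:6][cH:4][n:3]1.CNC(=O)[CH:2]=[CH2:5]>>CNC(=O)[C@H:2]1[C@H:4]2[N:6]=[N:9][C@H:1]([CH:8]=[N:3]2)[CH2:5]1`, the forecaster pictured the ring taking up the alkene through its two carbons C1 and C4.

As drawn, from left to right, this step is a Diels-Alder reaction of an azine with an alkene or allene.

Partner A is `[cH:8]1[cH:1][n:9][n:6][cH:4][n:3]1`, which bears C1, N3, C4, N6, C8 and N9, and partner B is `[CH2:5]=[CH:2]C(=O)NC`, which bears C2 and C5.

Partner A is a six-membered ring. N9 and N6 stand side by side in it, C1 and C4 flank that pair, and C8 links C1 to N3, which in turn is joined to C4. Partner B carries the amide group on C2 and ends in a methylene group at C5. Two bonds form, C1-C5 and C4-C2, so the alkene carbons become a bridge between C1 and C4. In the drawn product, N9-N6 and C8-N3 each rise to a double bond, while C1-N9, N6-C4, C8-C1, C4-N3 and C5-C2 each drop to a single bond.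

The forecaster judged partner A electron-poor on account of its three ring nitrogens. It judged partner B electron-poor too, through the amide carbonyl on C2. Two such partners should match poorly in their frontier orbitals, and the barrier should stand well above that of a good donor and acceptor pair. The forecaster thought C4 the most electrophilic ring carbon, since it sat between two ring nitrogens, though this is probably mistaken, as nucleophiles usually attack such a ring at C8. In the forecaster's view, C4 should engage C2 more tightly, and the C1-C5 contact should trail. The forecaster reasoned that conjugation at C2 should stay intact, and it mistakenly thought this would favour a tighter C4-C2 contact as well; bonding at C2 erodes that conjugation, so keeping it favours a looser contact. The forecaster expected C4-C2 to be the shorter forming bond and C1-C5 the longer one. The forecaster concluded that the transition state should lie central, neither very early nor very late.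

Energies come next, and unless something else is named, barriers are counted from the complex of the two partners and given in electronic energy, in the gas phase, at M06-2X/def2-TZVP//B3LYP-D3(BJ)/def2-SVP. For the whole step the calculation gives a -12.7 kcal/mol reaction energy in electronic energy between the minima at the two ends of the path at M06-2X/def2-TZVP//B3LYP-D3(BJ)/def2-SVP in the gas phase. Getting the partners into shape has its price, and the electronic distortion energy of partner B at B3LYP-D3(BJ)/def2-SVP in the gas phase, 12.4 kcal/mol, is smaller than that of partner A, 23.2 kcal/mol. Against that stands an electronic interaction energy of -21.3 kcal/mol between the two distorted partners at the transition state at B3LYP-D3(BJ)/def2-SVP in the gas phase.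

How high is the climb? Keeping the structures of the saddle point and of the minima on both sides as B3LYP-D3(BJ)/def2-SVP gave them, the barrier in electronic energy above the complex of the two partners in the gas phase is 20.5 kcal/mol at B3LYP-D3(BJ)/def2-SVP, 23.2 kcal/mol at B3LYP/6-31G(d), 22.4 kcal/mol at B3LYP-D3(BJ)/def2-TZVP, 23.6 kcal/mol at ωB97X-D/6-311+G(d,p) and 21.5 kcal/mol at M06-2X/def2-TZVP. The blind forecast of 26.0 kcal/mol for the barrier in electronic energy above the complex of the two partners at M06-2X/def2-TZVP//B3LYP-D3(BJ)/def2-SVP in the gas phase came out 4.5 kcal/mol too high.

Now the geometry of the saddle point. The optimised structure has C1-C5 at 2.10 Å at the transition state. The forecast of 2.50 Å for C1-C5 came out 0.40 Å too long. On the bond at C4, the same structure has C4-C2 at 2.15 Å. The forecast of 2.15 Å for C4-C2 came out exactly right, which counts as a hit. For scale, the new bonds come to C1-C5 at 1.56 Å at the product end of the path and C4-C2 at 1.56 Å.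

A word on the yardstick for what comes next: the bond orders are of Wiberg's kind, in the IAO basis and the charges are IAO charges, at B3LYP-D3(BJ)/def2-SVP. The forming bonds carry a bond order of 0.43 for C1-C5 at the transition state and a bond order of 0.38 for C4-C2. The alkene bond stands at a bond order of 1.44 for C5-C2. In the ring, the two bonds bound for double character show a bond order of 1.62 for N9-N6 and a bond order of 1.64 for C8-N3. Three of the bonds bound for single character show a bond order of 1.23 for C1-N9, a bond order of 1.22 for N6-C4 and a bond order of 1.25 for C4-N3.

The path has a single stage, and C1-C5 and C4-C2 are about equally far along at the transition state. C1-C5 has covered 45% of the way to its product bond order at the transition state, and C4-C2 has covered 40% of the way to its product bond order. On average the two forming bonds stand at 43% of their change in bond order. The blind forecast that the transition state would be central holds: the saddle point is central.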